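In the step `c1occ(c1)C(=O)N(c1ccc(c([c:6]1)-c1ccc(C(=O)NCC2CC2)cc1)Cl)C[CH:5]=[CH2:3]>>c1occc1C(=O)N1C[C@H:5]([c:6]2c(-c3ccc(C(=O)NCC4CC4)cc3)c(ccc21)Cl)[CH2:3]`, how far apart do C5 and C6 stand at the saddle point? In kind, the step is a closure of a five-membered ring by an aryl radical onto an allyl group. In the reactant, C6 is an arene carbon that bears the unpaired electron and carries no hydrogen. Its two ring neighbours carry the amide nitrogen and the aryl group with its cyclopropylmethyl amide, and chlorine sits on the next ring carbon beyond that aryl group. The nitrogen holds the furan carbonyl group and the allyl group, whose internal alkene carbon is C5 and whose terminal methylene carbon is C3. One bond forms, C5-C6. In the product, the new ring holds C6, C5, the methylene carbon next to nitrogen, the nitrogen and the arene carbon that bears it. C3-C5 falls to a single bond, and C3 is a methylene radical outside the ring. How much has C3-C5 changed at the transition state? The double bond of the reactant shows a C3-C5 distance of 1.33 Å at the path's start. The calculation gives C5-C6 measuring 2.32 Å in the transition state and C3-C5 measuring 1.34 Å at the saddle. The product has C5-C6 at 1.53 Å at the path's product end and C3-C5 measuring 1.48 Å at the product end. What is the barrier, and what is the reaction energy? For the energies, the scale is gas-phase free energy (1 atm, 298 K, Grimme's treatment of low modes), from the minimum on the reactant side. The source of both energies and geometries is OrbMol v2 (a neural network potential). The ring closure has a barrier of 2.3 kcal/mol. The step as drawn comes out with a reaction energy of -34.5 kcal/mol, between the minima at either end. The barrier rests on a single initial conformer. The potential approximates ωB97M-V with def2-TZVPD.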